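The bonds to make and break stand in `Fc1ccc(/[N:2]=[CH:7]/[O:4][c:8]2ccccc2)cc1>>Fc1ccc([N:2]([CH:7]=[O:4])[c:8]2ccccc2)cc1`: C8-N2 forms and C8-O4 breaks. As drawn, from left to right, this step is a Chapman rearrangement. Two further bonds change their drawn order, both at C7: O4-C7 rises to a double bond, and C7-N2 drops to a single bond.

The starting material is an imidate, and its reacting atoms form a short chain from N2 through C7 and O4 to C8. C7 is the central carbon of that chain. It carries one hydrogen, a double bond to N2 and a single bond to O4. N2 has two neighbours as drawn: C7 and a carbon of a benzene ring that has fluorine para to N2. This nitrogen carries no hydrogen. O4 links C7 to C8 and has those two neighbours alone. C8 is a ring carbon of an unsubstituted phenyl group, and the other five carbons of that ring each hold a hydrogen.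

No formal charge is drawn on either side. A single molecule stands on the left and a single molecule on the right, and the two are isomers. The fluorinated ring stays on N2 throughout, and C7 keeps its hydrogen.

The product is a formamide. New in it are the bond that joins N2 to the phenyl ring at C8 and the carbonyl group at C7. N2 now bears three carbons: C7, C8 and the carbon of the fluorinated ring. C7 now bears its hydrogen, N2 and a doubly bonded O4.

The geometries come from B3LYP-D3(BJ)/def2-SVP; the barriers, electronic energies in the gas phase, count from the reactant at its lowest located minimum. The barrier of this step: 44.8 kcal/mol at B3LYP-D3(BJ)/def2-SVP; 45.2 kcal/mol at ωB97M-V/def2-TZVP; the move, +0.4 kcal/mol. Of its class 117 steps are computed alike: for them that move has a median of +0.3 kcal/mol, and eight of ten lie between -0.8 kcal/mol and +1.3 kcal/mol: this step lies inside that span. The class's median move, +0.3 kcal/mol, is small: what counts on a next step of this class computed alike is the allowance: the barrier at B3LYP-D3(BJ)/def2-SVP with the median added came within 1.1 kcal/mol of the barrier at ωB97M-V/def2-TZVP in eight of ten or more of these steps. For this step too the sum came within the allowance: 45.1 kcal/mol, 0.1 kcal/mol from its barrier at ωB97M-V/def2-TZVP; with nothing added the two barriers lie 0.4 kcal/mol apart; this step is itself among the 117 steps counted.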